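`C[N:2]=[C:3]=Nc1cccnc1.[O:5]=[CH:4][OH:7]`

Which of the bonds N2-H7, C3-O5 and O7-H7 are made and which are broken in `C[N:2]=[C:3]=Nc1cccnc1.[O:5]=[CH:4][OH:7]>>C[NH:2]/[C:3](=N/c1cccnc1)[O:5][CH:4]=[O:7]`, and what stands on each side of the step?

The step drawn here, read from left to right, is an addition of a carboxylic acid to a carbodiimide over a ring of six, giving the O-acylisourea.

N2-H7 and C3-O5 are the new bonds, and O7-H7 is the bond that breaks. The left side has two separate molecules. One is the carbodiimide `C[N:2]=[C:3]=Nc1cccnc1`, with C3 as its central carbon, doubly bonded to N2. N2 carries a methyl group. The other nitrogen on C3 carries a pyridine ring, joined through the ring carbon next but one to the ring nitrogen. The second molecule is formic acid, `[O:5]=[CH:4][OH:7]`, in which O5 is the carbonyl oxygen on C4 and O7 is the hydroxyl oxygen bearing H7. The right side has one molecule, `C[NH:2]/[C:3](=N/c1cccnc1)[O:5][CH:4]=[O:7]`. The acid's two oxygens take different roles: O5, the carbonyl oxygen, receives the new bond to C3, and O7 gives up H7, which is now bonded to N2. N2-C3 drops to a single bond. O5-C4 also drops to a single bond, and C4-O7 rises to a double bond. O5 now links C3 to a formyl group, whose carbonyl oxygen is O7. N2 is now a nitrogen bearing the methyl group and the former H7.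

Throughout this class two molecules become one; the two reaction energies told here are taken between the separate, relaxed molecules of the two sides, as the product side's energy less the reactant side's; everything here is at B3LYP-D3(BJ)/def2-SVP in the gas phase, the geometries and harmonic frequencies too; free energies are for ideal gases at 298.15 K, each species at 1 atm; the entropy term of a correction is minus that temperature times the change of entropy, so a loss of entropy gives it a plus sign. For this step the calculation gives a reaction energy of -20.8 kcal/mol in electronic energy and of -5.6 kcal/mol in free energy: its correction is +15.2 kcal/mol. By itself the entropy term is +13.1 kcal/mol: of two molecules' translation and rotation only one molecule's is left in the product; the remaining +2.1 kcal/mol of the correction comes from zero-point energy and thermal enthalpy. Over 30,148 computed steps of every class in which two molecules become one (up to 28 non-hydrogen atoms), the corrections have their median at +18.1 kcal/mol; +16.0 kcal/mol to +19.8 kcal/mol holds four in five; for a similar step of a class not counted here the rule by the count of molecules says: add 18.1 kcal/mol to its electronic reaction energy; margin 2.1 kcal/mol. The margin is too narrow for some kinds of joining, though, whose correction is only about 15 kcal/mol. Narrowed to this class (71 counted steps) the median correction is +15.3 kcal/mol and four in five fall between +14.6 kcal/mol and +16.4 kcal/mol; the step told here stands inside that range. The reaction energy in free energy of a further step of this class is estimated as its electronic reaction energy plus 15.3 kcal/mol, the margin being 1.1 kcal/mol, that range's farthest reach from its median, which covers at least four in five of the counted steps; the margins told here describe the correction's spread, not the reaction energy's accuracy. Here the rule by the count of molecules yields -2.7 kcal/mol and the calculation -5.6 kcal/mol: a gap of 2.9 kcal/mol, outside that rule's margin of 2.1 kcal/mol. With the class's median instead, -20.8 kcal/mol plus 15.3 kcal/mol makes -5.5 kcal/mol, 0.1 kcal/mol away from the computed -5.6 kcal/mol, inside the class's margin of 1.1 kcal/mol; on this step the class's rule is the closer of the two.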